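`CC(C)(C)OC(=O)[C:8]([S:3][CH2:5][CH:6]=[CH2:1])=[CH2:7]`

Six atoms form the ring of the reacting atoms at the saddle point, C1, C6, C5, S3, C8 and C7, in the step `CC(C)(C)OC(=O)[C:8]([S:3][CH2:5][CH:6]=[CH2:1])=[CH2:7]>>CC(C)(C)OC(=O)[C:8](=[S:3])[CH2:7][CH2:1][CH:6]=[CH2:5]`. The step drawn here, read from left to right, is a Claisen-type [3,3]-sigmatropic rearrangement of an allyl vinyl or allyl aryl ether, sulfide or amine. The calculation has this ring as a chair at the saddle point.

Reading the left side: S3 is bonded to C8 and to C5. C8 carries the tert-butyl ester group and is double-bonded to the methylene end C7, and the allyl chain from C5 ends in the double bond C6-C1. Reading across to the right side: C7-C1 forms and S3-C5 breaks. C8-S3 rises to a double bond and C5-C6 rises to a double bond, while C7-C8 drops to a single bond and C6-C1 drops to a single bond. The ester group stays on C8.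

The saddle point and the minima on both sides were optimised at B3LYP-D3(BJ)/def2-SVP. Every other level here is a single point on those structures. How high is the barrier at the geometry's own level? What do the other levels give for the barrier and the reaction energy, and how far does each barrier lie from the first one?

Unless something else is named, barriers are counted from the reactant at its lowest located minimum and given in electronic energy, in the gas phase, at B3LYP-D3(BJ)/def2-SVP. At the geometry's own level the step has a barrier that comes to 18.6 kcal/mol above the reactant at its lowest located minimum, in electronic energy at B3LYP-D3(BJ)/def2-SVP in the gas phase. Between its two ends lies a reaction energy that comes to -2.0 kcal/mol between the reactant and the product, each at its lowest located minimum, in electronic energy at B3LYP-D3(BJ)/def2-SVP in the gas phase.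

Start by keeping the basis set and changing the functional. That single point brings a barrier that comes to 18.3 kcal/mol above the reactant at its lowest located minimum, in electronic energy at PBE0-D3(BJ)/def2-SVP//B3LYP-D3(BJ)/def2-SVP in the gas phase. Beside it stands a reaction energy that comes to -2.5 kcal/mol between the reactant and the product, each at its lowest located minimum, in electronic energy at PBE0-D3(BJ)/def2-SVP//B3LYP-D3(BJ)/def2-SVP in the gas phase. From B3LYP-D3(BJ)/def2-SVP to PBE0-D3(BJ)/def2-SVP//B3LYP-D3(BJ)/def2-SVP the barrier, counted from the reactant at its lowest located minimum, moves by 0.3 kcal/mol: the two values count as about the same; both barriers are in electronic energy in the gas phase.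

What happens when the functional stays and the basis set alone changes? The step now has a barrier that comes to 19.2 kcal/mol above the reactant at its lowest located minimum, in electronic energy at PBE0-D3(BJ)/def2-TZVP//B3LYP-D3(BJ)/def2-SVP in the gas phase. Its two ends are separated by a reaction energy that comes to 0.0 kcal/mol between the reactant and the product, each at its lowest located minimum, in electronic energy at PBE0-D3(BJ)/def2-TZVP//B3LYP-D3(BJ)/def2-SVP in the gas phase. From B3LYP-D3(BJ)/def2-SVP to PBE0-D3(BJ)/def2-TZVP//B3LYP-D3(BJ)/def2-SVP the barrier, counted from the reactant at its lowest located minimum, moves by 0.6 kcal/mol: the two values count as about the same; both barriers are in electronic energy in the gas phase.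

Two further functionals remain, both on the basis set of that last single point. The first of them brings a barrier that comes to 22.2 kcal/mol above the reactant at its lowest located minimum, in electronic energy at M06-2X/def2-TZVP//B3LYP-D3(BJ)/def2-SVP in the gas phase. Beside it stands a reaction energy that comes to 0.6 kcal/mol between the reactant and the product, each at its lowest located minimum, in electronic energy at M06-2X/def2-TZVP//B3LYP-D3(BJ)/def2-SVP in the gas phase. From B3LYP-D3(BJ)/def2-SVP to M06-2X/def2-TZVP//B3LYP-D3(BJ)/def2-SVP the barrier, counted from the reactant at its lowest located minimum, rises by 3.6 kcal/mol; both barriers are in electronic energy in the gas phase.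

The second of them gives the step a barrier that comes to 24.0 kcal/mol above the reactant at its lowest located minimum, in electronic energy at ωB97X-D/def2-TZVP//B3LYP-D3(BJ)/def2-SVP in the gas phase. Its two ends are separated by a reaction energy that comes to -1.1 kcal/mol between the reactant and the product, each at its lowest located minimum, in electronic energy at ωB97X-D/def2-TZVP//B3LYP-D3(BJ)/def2-SVP in the gas phase. From B3LYP-D3(BJ)/def2-SVP to ωB97X-D/def2-TZVP//B3LYP-D3(BJ)/def2-SVP the barrier, counted from the reactant at its lowest located minimum, rises by 5.4 kcal/mol; both barriers are in electronic energy in the gas phase.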